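`[BH3-:9][NH3+:7].C[C:6](c1cccc(OC(F)(F)F)c1)=[O:1]`

The ketone carbon C6 carries a methyl group and an aryl ring, and that ring has a trifluoromethoxy group at the meta position. O1 sits on C6 through a double bond. In the other partner B9 and N7 are joined, with B9 drawn with a negative charge and N7 with a positive one. B9 bears H9 and two more hydrogens, and N7 bears H7 and two more.

The reaction as drawn is `[BH3-:9][NH3+:7].C[C:6](c1cccc(OC(F)(F)F)c1)=[O:1]>>[BH2:9][NH2:7].C[C@@H:6](c1cccc(OC(F)(F)F)c1)[OH:1]`. Reading the two sides, H7-O1 and H9-C6 form, H7-N7 and B9-H9 break, and C6-O1 drops to a single bond. The step drawn here, read from left to right, is a transfer of two hydrogens from an amine borane to a carbonyl group.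

The forecaster expected the hydride move onto C6 to cost more than the proton move onto O1, because C6 would have to rehybridize. The forecaster thought the aryl ring would steady the ketone and raise the barrier somewhat. The forecaster thought the meta trifluoromethoxy group would pull on C6 through induction and ease the hydride move a little. The forecaster concluded that these effects would largely cancel. For the overall energy, the forecaster argued that the strong new oxygen-hydrogen bond and the boron-nitrogen pi interaction would make the step clearly release energy. It expected the loss of the dative stabilization in the starting material and of the aryl conjugation with the carbonyl to temper that gain.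

How high is the climb, then? Barriers are counted from the complex of the two partners; unless something else is named they are given in electronic energy, in the gas phase, at ωB97M-V/def2-TZVP//B3LYP-D3(BJ)/def2-SVP. The calculation arrives at a 17.6 kcal/mol barrier in electronic energy above the complex of the two partners at ωB97M-V/def2-TZVP//B3LYP-D3(BJ)/def2-SVP in the gas phase. The blind forecast of 22.0 kcal/mol for the barrier in electronic energy above the complex of the two partners at ωB97M-V/def2-TZVP//B3LYP-D3(BJ)/def2-SVP in the gas phase came out 4.4 kcal/mol too high.

Now keep those structures and swap the method. Keeping the structures of the saddle point and of the minima on both sides as B3LYP-D3(BJ)/def2-SVP gave them, the barrier in electronic energy above the complex of the two partners in the gas phase is 15.0 kcal/mol at B3LYP-D3(BJ)/def2-SVP, 15.9 kcal/mol at B3LYP-D3(BJ)/def2-TZVP, 14.5 kcal/mol at M06-2X/6-311+G(d,p), 16.2 kcal/mol at ωB97X-D/def2-SVP and 17.6 kcal/mol at ωB97M-V/def2-TZVP. Each of these figures can be read against the level that supplied the geometry. Set against B3LYP-D3(BJ)/def2-SVP, B3LYP-D3(BJ)/def2-TZVP//B3LYP-D3(BJ)/def2-SVP moves the barrier, counted from the complex of the two partners, by 0.9 kcal/mol, which counts as about the same, both in electronic energy in the gas phase. Next, set against B3LYP-D3(BJ)/def2-SVP, M06-2X/6-311+G(d,p)//B3LYP-D3(BJ)/def2-SVP moves the barrier, counted from the complex of the two partners, by 0.5 kcal/mol, which counts as about the same, both in electronic energy in the gas phase. Then set against B3LYP-D3(BJ)/def2-SVP, ωB97X-D/def2-SVP//B3LYP-D3(BJ)/def2-SVP raises the barrier, counted from the complex of the two partners, by 1.2 kcal/mol, both in electronic energy in the gas phase.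

That leaves the question of where the step leads. The path ends in a reaction energy in electronic energy between the minima at the two ends of the path at ωB97M-V/def2-TZVP//B3LYP-D3(BJ)/def2-SVP in the gas phase that comes to -14.6 kcal/mol. The blind forecast of -12.0 kcal/mol for the reaction energy in electronic energy between the minima at the two ends of the path at ωB97M-V/def2-TZVP//B3LYP-D3(BJ)/def2-SVP in the gas phase came out 2.6 kcal/mol too high. The calculation also has a reaction energy in electronic energy between the minima at the two ends of the path at B3LYP-D3(BJ)/def2-SVP in the gas phase that comes to -11.6 kcal/mol.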